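In the reaction as drawn, `[CH:5]#[N+:7][S-:6].C[C:4](C)=[CH:8]c1cccc(F)c1>>C[C:4]1(C)[S:6][N:7]=[CH:5][C@@H:8]1c1cccc(F)c1`, two methyl groups sit on C4 of the alkene, and C8, the other end of its double bond, carries one hydrogen and a phenyl ring with a fluorine meta to the point of attachment. The partner is a chain of three atoms. Its carbon, C5, bears one hydrogen and is triple-bonded to N7, which has a formal positive charge; N7 is singly bonded to S6, which has a formal negative charge. The two ends of this chain, C5 and S6, are the atoms that meet the alkene. C5-C8 forms as a new bond between the carbon end of the chain and the aryl-bearing alkene carbon, and S6-C4 forms as a new bond between the sulfur end and the other alkene carbon. C8-C4 drops to a single bond, and C5-N7 is drawn as a double bond in the product. The product contains a new five-membered ring of C4, S6, N7, C5 and C8, in which the formal charges are gone and C8 is a stereocentre.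

41 reactions that we have computed ourselves make up a card (the numbers of one class's reactions, counted together) of this reaction's class: each is, as drawn, a 1,3-dipolar cycloaddition of a nitrile sulfide to an alkene; without exception they pair a nitrile sulfide with a trisubstituted alkene; their size: 13 to 18 non-hydrogen atoms in all. Electronic energies throughout, at ωB97M-V/def2-TZVP//B3LYP-D3(BJ)/def2-SVP in the gas phase; barriers are measured from the separated molecules. The card's median barrier is 9.8 kcal/mol, and eight of ten of its barriers lie between 6.9 kcal/mol and 12.0 kcal/mol. Estimating each member by the median of all the others gives a mean absolute error of 1.8 kcal/mol, and 49% of the members come out within two kcal/mol. The other members' median gives this reaction 9.6 kcal/mol. This reaction's barrier from the calculation itself is 10.0 kcal/mol. This reaction's barrier falls inside the span of eight of ten of the card's barriers. Estimate and calculation lie 0.4 kcal/mol apart, the estimate too low; on the mean the card errs by 1.8 kcal/mol, so this miss is the smaller. At the saddle point, C5-C8 spans 2.19 Å to 2.26 Å over the card's middle eight tenths, is estimated at 2.21 Å and calculated at 2.20 Å; S6-C4 spans 2.79 Å to 3.00 Å over the card's middle eight tenths, is estimated at 2.87 Å and calculated at 2.86 Å.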